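The forecaster could see the drawn structures, the list of bonds that change, and the level and medium of the calculation that was to follow. Energies, distances and bond orders were hidden from it. The reactant `O[C@H:1]1[CH2:2][C@H:5]2C[C@H:6]21` is bicyclic: a four-membered ring made of C1, C2, C5 and C6 shares the bond C5-C6 with a three-membered ring, whose third member is an unlabelled methylene group. A hydroxyl group stands on C1. The product `O/[CH:1]=[CH:6]/C[CH:5]=[CH2:2]` is an open chain. In the step, C1-C2 breaks and C5-C6 breaks. C1-C6 rises to a double bond, and C2-C5 rises to a double bond. The methylene group of the former three-membered ring stays bonded to C5 and C6 and links the two alkene units in the product, and the hydroxyl group ends on a double-bonded carbon. The four reacting atoms form a ring of four at the transition state.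

The forecaster reasoned that C5-C6 should be the weakest bond in the molecule, since it belongs to both rings at once. It therefore expected this bond to be the more stretched of the two at the transition state. The forecaster thought that the cleavage of C1-C2 would be helped by the lone pairs of the hydroxyl oxygen, which could stabilise radical or cationic character growing on C1. It expected C1-C2 to be stretched to a lesser extent than C5-C6. On the energy, the forecaster argued that opening both rings would release much energy and that this should pull the transition state toward the reactant side. It also held that the need to stretch two bonds in the same event would keep the barrier from being small, and that the hydroxyl group should take something off it. Weighing the advanced stretching against the expected release of energy, the forecaster judged that the transition state would be central.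

The geometry comes next. In the starting minimum the calculation gives C1-C2 measuring 1.57 Å at the reactant end of the path and C5-C6 measuring 1.53 Å. At the saddle point it finds 2.01 Å for C1-C2 and 2.10 Å for C5-C6 at the transition state. How far the electrons have moved is a question for bond orders, and bond orders are Wiberg bond orders in the IAO basis and charges are IAO charges, at B3LYP-D3(BJ)/def2-SVP. The two breaking bonds show a bond order of 0.52 for C1-C2 at the transition state and a bond order of 0.46 for C5-C6. The two bonds that remain in the ring show a bond order of 1.34 for C1-C6 and a bond order of 1.39 for C2-C5. As a measure of progress, the two breaking bonds have made 49% of their change in bond order on average. Between the two breaking bonds, at the transition state, C5-C6 and C1-C2 are about equally far along. As for the course of the reaction, the path runs in one stage. The charge on the carbon that bears the hydroxyl group can be followed as well: the calculation gives C1 with a charge of 0.11 e at the reactant end of the path and C1 with a charge of 0.10 e at the transition state.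

The energies need a convention: unless something else is named, an energy here is an electronic energy at ωB97M-V/def2-TZVP on geometries from B3LYP-D3(BJ)/def2-SVP in the gas phase, and a barrier is counted from the minimum at the reactant end of the path. The calculation gives a barrier of 51.3 kcal/mol in electronic energy above the minimum at the reactant end of the path at ωB97M-V/def2-TZVP//B3LYP-D3(BJ)/def2-SVP in the gas phase. For the whole step it gives a reaction energy of -8.2 kcal/mol in electronic energy between the minima at the two ends of the path at ωB97M-V/def2-TZVP//B3LYP-D3(BJ)/def2-SVP in the gas phase.

The guesses can now be taken one at a time. On the bond opposite the ring fusion, the blind forecast of 2.00 Å for C1-C2 at the transition state came out 0.01 Å too short, which counts as a hit. On the fusion bond, the forecast of 2.25 Å for C5-C6 came out 0.15 Å too long, which counts as a hit. On the place of the saddle point along the path, the blind forecast that the transition state would be central holds: the transition state is central. On the height of the climb, the blind forecast of 38.0 kcal/mol for the barrier in electronic energy above the minimum at the reactant end of the path at ωB97M-V/def2-TZVP//B3LYP-D3(BJ)/def2-SVP in the gas phase came out 13.3 kcal/mol too low.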